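Question: for the rearrangement of `[CH2:8]=[CH:5][O:1][CH2:3]/[CH:9]=[CH:4]\C(=O)C(F)(F)F` to `C=C[C@@H](CC=O)C(=O)C(F)(F)F`, how does the computed barrier differ from one level of theory to another when the geometries are kept?

Answer. The bond C8-C4 forms and the bond O1-C3 breaks. Around these two changes the drawn structures shift their double bonds. C5-O1 rises to a double bond and becomes the aldehyde carbonyl of the product. C3-C9 rises to a double bond and becomes the vinyl group on C4. C8-C5 drops to a single bond, and C9-C4 drops to a single bond. The labelled reaction is `O=C(C(F)(F)F)/[CH:4]=[CH:9]\[CH2:3][O:1][CH:5]=[CH2:8]>>O=C(C(F)(F)F)[C@H:4]([CH2:8][CH:5]=[O:1])[CH:9]=[CH2:3]`. The trifluoromethyl ketone group stands on C4 on both sides of the arrow and takes no part in the list of changing bonds. At the saddle point the reacting atoms O1, C3, C9, C4, C8 and C5 form a ring of six atoms in a chair shape, with the ketone carbonyl s-cis to the reacting C9-C4 double bond. The saddle point and the minima on both sides were optimised at B3LYP-D3(BJ)/def2-SVP in the gas phase; every other level is a single point on those geometries.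

What is open: what does each of the other two levels do to the barrier, and how high is the barrier at each of them?

The convention comes before any energy: barriers are counted from the reactant at its lowest located minimum; unless something else is named they are given in electronic energy, in the gas phase, at B3LYP-D3(BJ)/def2-SVP.

Now the shifts, with the level of the same name taken ahead of the other one. According to the calculation, going from B3LYP-D3(BJ)/def2-SVP to B3LYP/def2-SVP//B3LYP-D3(BJ)/def2-SVP, in electronic energy in the gas phase, raises the barrier, counted from the reactant at its lowest located minimum, by 4.5 kcal/mol. For the remaining level, going from B3LYP-D3(BJ)/def2-SVP to M06-2X/def2-TZVP//B3LYP-D3(BJ)/def2-SVP, in electronic energy in the gas phase, raises the barrier, counted from the reactant at its lowest located minimum, by 7.9 kcal/mol.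

The barriers themselves come next, in the same order of levels: with the saddle point and the minima on both sides kept as optimised at B3LYP-D3(BJ)/def2-SVP, the barrier in electronic energy above the reactant at its lowest located minimum in the gas phase comes to 28.3 kcal/mol at B3LYP-D3(BJ)/def2-SVP, 32.9 kcal/mol at B3LYP/def2-SVP and 36.2 kcal/mol at M06-2X/def2-TZVP.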